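Let us begin with the bonds that change, read off the structures we draw: `[H]/[N:2]=[C:6]([CH:9]=C)/[C:1](N)=[N:3]/N>>C=[CH:9][N:3](N)[C:1](N)=[C:6]=[NH:2]`. The reactant is a chain in which an imine carbon carries a vinyl group and an amidrazone carbon; in the product the vinyl group sits on nitrogen and a ketenimine unit has appeared. One bond forms, C9-N3, and one bond breaks, C6-C9.

The Wiberg bond orders (IAO basis, at B3LYP-D3(BJ)/def2-SVP) of the bonds that change, each at the reactant end of the path, at the transition state and at the product end: C9-N3 0.00, 0.85, 1.14; C6-C9 1.07, 0.55, 0.01; C1-C6 1.01, 1.15, 1.67; C6-N2 1.80, 1.87, 2.10; C1-N3 1.66, 1.30, 0.98.

C9 is the inner carbon of the vinyl group, and it travels from the imine carbon C6 to the hydrazone nitrogen N3. Along that migration, of the bonds that form or break, C9-N3, which forms, has come furthest at the transition state, 74% of its change in bond order, and C6-C9, which breaks, least, 49%.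

The transition state has a single imaginary frequency of 368i cm-1; of the stretching of the two forming and breaking bonds in that mode C6-C9 makes up the largest share, 93%.

Atom by atom, the IAO charge, at B3LYP-D3(BJ)/def2-SVP, in e at the reactant end of the path, the transition state, the product end: C9 -0.16, -0.05, -0.04; C6 0.16, 0.00, 0.16; C1 0.19, 0.24, 0.06; N3 -0.24, -0.05, -0.08; N2 -0.45, -0.44, -0.36.

C6 is the carbon that holds the imine nitrogen N2, the amidrazone carbon C1 and, in the reactant, the vinyl group. In the calculation, of the three places it is at the transition state that C6 is most negative: by 0.16 e against the reactant end of the path, by 0.16 e against the product end.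

N3 is the doubly bonded nitrogen of the amidrazone, with an amino group on it; in the product it bears the vinyl group. Here the largest shift toward positive charge among the labelled atoms on the way to the transition state is N3's: 0.19 e.

The Wiberg orders of an atom's own changing bonds, summed at the reactant end of the path, then at the transition state, then at the product end: C6 (C6-C9, C1-C6 and C6-N2): 3.88, 3.57, 3.78, with its lowest value at the transition state; N3 (C9-N3 and C1-N3): 1.66, 2.15, 2.12, with a value at the transition state that is neither its lowest nor its highest by as much as 0.10.

Where a labelled atom with two or more changing bonds is more negative at the transition state than at either end of the path, the sum of these bonds' orders is lowest at the transition state, by 0.10 or more against both ends, in 95 of every 100 such atoms in the steps computed for this set as this one was, neither lowest nor highest by that much in 5, and highest in 0; C6 belongs to the 95 with the lowest sum at the transition state.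

For the passage of the vinyl group from C6 to N3 the calculation gives a 74.0 kcal/mol barrier in electronic energy above the minimum at the reactant end of the path at ωB97M-V/def2-TZVP//B3LYP-D3(BJ)/def2-SVP in the gas phase.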